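The bonds to be made and broken are read from the labels of `C/[N:9]=[C:6](\c1cccnc1)[O:2][c:4]1ccccc1>>C[N:9]([C:6](c1cccnc1)=[O:2])[c:4]1ccccc1`: C4-N9 is made, C4-O2 is broken. As drawn, from left to right, this step is a Chapman rearrangement.

The left side is an aryl imidate. Its central carbon, C6, bears three partners: O2 by a single bond, N9 by a double bond, and a pyridine ring, with one ring carbon between the point of attachment and the ring nitrogen. O2 is the link between C6 and C4, and C4 is one of the six carbons of a phenyl ring that carries no other substituent. N9 on this side has two partners, C6 and a methyl group, and bears no hydrogen.

The right side is an amide, and the two sides are isomers. C4 passes from O2 to N9, with its phenyl ring attached. O2-C6 rises to a double bond and C6-N9 drops to a single bond. O2 ends as a carbonyl oxygen with C6 as its sole partner. N9 has three carbon partners: the methyl carbon, C6 and C4. C6 is the carbonyl carbon of the amide, with N9 and the pyridine ring as its single-bonded partners.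

The geometries come from B3LYP-D3(BJ)/def2-SVP and stay the same at both levels; each reaction energy is taken between the reactant and the product, each at its lowest located minimum; electronic energies in the gas phase are used throughout. This step's reaction energy is -19.1 kcal/mol at M06-2X/def2-TZVP and -20.4 kcal/mol at ωB97M-V/def2-TZVP; the shift is -1.3 kcal/mol. Over 151 counted steps of this class, the shift has a median of -1.2 kcal/mol, eight of ten from -1.7 kcal/mol to -0.7 kcal/mol; among those counted, this step lies inside that span. As to a further step of the class, the class's rule gives that step's reaction energy at ωB97M-V/def2-TZVP as the one at M06-2X/def2-TZVP less 1.2 kcal/mol; 0.5 kcal/mol is the margin, as far as that span reaches from the median; the margin is on the shift between the two levels alone, not on how accurate either level is. For this step the rule yields -19.1 kcal/mol less 1.2 kcal/mol, that is -20.3 kcal/mol, against -20.4 kcal/mol at ωB97M-V/def2-TZVP; the two values lie 0.1 kcal/mol apart, inside the margin.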